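Seeing `COC[C:9]#[C:6][CH2:1][O:8][S:7]C(C)(C)C>>COC[C:9](=[C:6]=[CH2:1])[S@@:7](C(C)(C)C)=[O:8]`, the forecaster reasoned that a single move should carry the whole change. As drawn, from left to right, this step is a [2,3]-sigmatropic rearrangement of a propargylic sulfenate to an allenyl sulfoxide.

Read the drawing atom by atom. C1 is a methylene carbon joined to O8, and O8 is joined to S7, which bears the tert-butyl group. C1 is also joined to C6, and C6 and C9 share the triple bond. C9 carries the methoxymethyl group. Sulfur in the reactant has two partners, O8 and the tert-butyl carbon. On the product side it has three: that same carbon, C9, and O8, now held by a double bond and attached to nothing else. C9, C6 and C1 stand there in a row joined by two double bonds, and C6 keeps its two carbon neighbours throughout. C9-S7 forms and C1-O8 breaks. At the transition state the reacting atoms S7, O8, C1, C6 and C9 form a ring of five atoms.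

The forecaster reasoned that large, soft sulfur should reach C9 at a long distance. It expected C9-S7 to be still long at the transition state. For C1-O8 the forecaster argued that a bond between two small first-row atoms should lengthen only moderately before the electrons redistribute. The forecaster expected the new sulfur-oxygen double bond to make the change strongly downhill. The forecaster inferred an early transition state, with the triple bond only partly bent toward the allene. Such a step should also have a barrier on the low side for its kind.

Now to the saddle point itself. The calculation locates it with a single imaginary frequency of 355i cm-1. Of the stretching of the two forming and breaking bonds in the imaginary mode, C1-O8 makes up 87%. Along the path the bonds change in one stage.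

How long are the two key bonds at the top of the pass? Start with the new bond between sulfur and carbon. The path ends with C9-S7 at 1.85 Å at the product end of the path, and the optimised saddle point has C9-S7 at 2.23 Å at the transition state. The forecast of 2.55 Å for C9-S7 was 0.32 Å too long. The old carbon-oxygen bond comes next: the path opens with C1-O8 at 1.43 Å at the reactant end of the path, and the saddle point has C1-O8 at 1.85 Å at the transition state. The forecast of 1.90 Å for C1-O8 was 0.05 Å too long, which counts as a hit.

Next comes the bonding around the ring. The charges are IAO charges and the bond orders are of Wiberg's kind, in the IAO basis, at B3LYP-D3(BJ)/def2-SVP. The saddle point shows a C9-S7 bond order of 0.46 at the transition state and a C1-O8 bond order of 0.50. Elsewhere in the ring the calculation has a C6-C1 bond order of 1.41, an O8-S7 bond order of 1.10 and a C9-C6 bond order of 2.24.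

A chemist would also look at the atoms one by one. Sulfur shows a charge of 0.28 e on S7 at the reactant end of the path and then a charge of 0.65 e on S7 at the transition state. Its oxygen partner shows a charge of -0.50 e on O8 at the reactant end of the path and then a charge of -0.65 e on O8 at the transition state. The two carbons that change partners come next. C9 has a charge of -0.06 e on C9 at the reactant end of the path and then a charge of -0.11 e on C9 at the transition state. C1 has a charge of -0.05 e on C1 at the reactant end of the path and then a charge of -0.13 e on C1 at the transition state.

How far has each bond come at the top? C9-S7 stands at 56% of its change in bond order, and C1-O8 stands at 47% of its change in bond order. On average the two forming and breaking bonds stand at 52% of their change in bond order, with a synchronicity of 0.91 at the transition state. The blind forecast that the transition state would be early does not hold: this is a central transition state.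

What remains is the energy. For the energies that follow, the setting, unless another is named: electronic energy, ωB97M-V/def2-TZVP//B3LYP-D3(BJ)/def2-SVP, the gas phase, with a barrier measured from the reactant at its lowest located minimum. For the whole step the calculation gives a reaction energy that comes to -5.1 kcal/mol between the reactant and the product, each at its lowest located minimum, in electronic energy at ωB97M-V/def2-TZVP//B3LYP-D3(BJ)/def2-SVP in the gas phase. On the way the molecule has to pass a barrier that comes to 18.8 kcal/mol above the reactant at its lowest located minimum, in electronic energy at ωB97M-V/def2-TZVP//B3LYP-D3(BJ)/def2-SVP in the gas phase. The blind forecast of 17.0 kcal/mol for the barrier in electronic energy above the reactant at its lowest located minimum at ωB97M-V/def2-TZVP//B3LYP-D3(BJ)/def2-SVP in the gas phase was 1.8 kcal/mol too low, which counts as a hit.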